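`CC(C)(C)[CH:2]=[N+:9]=[N-:8].FC(F)(F)[C:7]#[CH:5]>>CC(C)(C)[C@@H:2]1[N:9]=[N:8][C:7](C(F)(F)F)=[CH:5]1`

`c1ccc([CH:2]=[N+:9]=[N-:8])cc1.FC(F)(F)[C:7]#[CH:5]>>FC(F)(F)[C:7]1=[CH:5][C@@H:2](c2ccccc2)[N:9]=[N:8]1`

The two reactions shown share their class: either one, taken from left to right as drawn, is a 1,3-dipolar cycloaddition of a diazo compound to an alkyne.

The single change between the two structures is the group on C2: a tert-butyl group in the tert-butyl member, a phenyl group in the phenyl member. On the left-hand side of each reaction stand two separate molecules. One is the diazo compound, in which N9 is bonded to C2 and to N8, with a formal positive charge on N9 and a formal negative charge on N8. The other is the alkyne, whose triple bond joins the terminal carbon C5 to C7, the carbon that bears the trifluoromethyl group. On the right-hand side stands one molecule, a five-membered ring of C2, N9, N8, C7 and C5, with no formal charges. The right-hand side has two bonds that the left-hand side has not: C2-C5 and N8-C7. No bond between the labelled atoms is gone altogether. C2-N9, a double bond on the left-hand side, drops to a single bond, and C5-C7, a triple bond on the left-hand side, drops to a double bond. The varied group sits directly on an atom whose bonds change, on each side: on the left-hand side on C2 at the carbon end of the diazo compound, on the right-hand side on C2 as the ring member between N9 and C5. In the phenyl member one carbon of the phenyl ring is the atom bonded to C2; in the tert-butyl member it is the central carbon of the group.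

The four numbers rest on the structures optimised at B3LYP-D3(BJ)/def2-SVP; reaction energies are ranked with their signs, the more negative being the lower, and not ranked at 1.0 kcal/mol or less apart; what is compared throughout is the electronic reaction energy in the gas phase; one definition serves both members: right-hand side less left-hand side, taken between the separate, relaxed molecules of the two sides. The reaction energies at M06-2X/def2-TZVP are -59.6 kcal/mol (the tert-butyl member) and -51.8 kcal/mol (the phenyl member), so that the tert-butyl member lies 7.8 kcal/mol lower. The tert-butyl member has a reaction energy of -64.2 kcal/mol at ωB97M-V/def2-TZVP, the phenyl member one of -57.3 kcal/mol, so that the tert-butyl member lies 6.9 kcal/mol lower. Subtracting the tert-butyl member's reaction energy from the phenyl member's gives the energy of a formal exchange: the phenyl member's reaction forwards, the tert-butyl member's backwards. As the level changes, the tert-butyl member's reaction energy shifts by -4.6 kcal/mol, the phenyl member's by -5.5 kcal/mol: the difference goes from +7.8 kcal/mol to +6.9 kcal/mol, a change of 0.9 kcal/mol. Within the class (329 counted pairs from 315 reactions), by size, reaction energies shift by 5.1 kcal/mol in the median and differences change by 0.4 kcal/mol; eight in ten differences change by no more than 0.7 kcal/mol; of 261 pairs with a lower member at M06-2X/def2-TZVP, that member is still the lower at ωB97M-V/def2-TZVP in 254, the other one in none, and the call is too close in 7; this pair is part of that count. For a pair of the class that was not counted, the difference at ωB97M-V/def2-TZVP can be put equal to the one at M06-2X/def2-TZVP, a rule that is off by 0.7 kcal/mol or less eight times out of ten; of the 261 ranked pairs the ranking survives in 254; single reaction energies are shifted at least twice as much, 5.1 kcal/mol against 0.4 kcal/mol in the median; whether either level is right in itself, these counts do not say. For this pair the rule is off by 0.9 kcal/mol, a miss outside the 0.7 kcal/mol that covers eight pairs in ten; and the tert-butyl member keeps the lower reaction energy from M06-2X/def2-TZVP to ωB97M-V/def2-TZVP.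

How often such an estimate holds was counted on some computed cases of the class; for further cases it may hold less often.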